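I have the drawing in front of me: `C[C:7]#[N+:5][CH2-:8].C/[CH:6]=[CH:9]\OC(F)(F)F>>C[C:7]1=[N:5][CH2:8][C@H:6](C)[C@@H:9]1OC(F)(F)F`.

The forecaster thought that a five-membered ring would close here. The step drawn here, read from left to right, is a 1,3-dipolar cycloaddition of a nitrile ylide to an alkene.

I read the atoms before anything else. C7 carries a methyl group and is triply bonded to N5 as drawn. N5 bears the formal positive charge. N5 is also joined to C8, the bare methylene end, which bears the formal negative charge. On the other molecule, C6 carries a methyl group and C9 carries the trifluoromethoxy group. A double bond joins those two carbons. Partner A is `[CH2-:8][N+:5]#[C:7]C`, which bears N5, C7 and C8, and partner B is `C/[CH:6]=[CH:9]\OC(F)(F)F`, which bears C6 and C9. Two bonds form: C7-C9 and C8-C6. C9-C6 drops to a single bond, and C7-N5 drops to a double bond.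

Now I follow the forecaster's reasoning, step by step. The forecaster reasoned that partner A would be a strong nucleophile, with its highest filled orbital concentrated on C8, but that location is probably mistaken, since in a simple nitrile ylide this orbital is usually largest on the nitrile carbon, here C7. It reasoned, mistakenly, that the oxygen on C9 would put the larger lobe of the vacant orbital of partner B on C6; a donor oxygen instead enlarges the lobe of the highest filled orbital there. The forecaster concluded that the contact between C8 and C6 should be the main interaction. It expected C8-C6 to run ahead of C7-C9. Both forming bonds should be long at the transition state, and C8-C6 should be clearly the shorter of the two.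

I go on to the height of the barrier. The forecaster argued that partner A would bend easily toward the shape it needs. It thought that an electron-rich partner B would dampen the polar matching. The forecaster concluded that a barrier should remain, and it guessed a figure for that barrier.

One question is left, the position of the transition state. The forecaster reasoned that forming two sigma bonds would make the step strongly exothermic. The forecaster concluded that the transition state should lie early.

Now I turn to the calculation. Energy comes first. Unless the sentence names something else, read every energy as electronic energy at ωB97M-V/def2-TZVP on geometries from B3LYP-D3(BJ)/def2-SVP in the gas phase and every barrier as measured from the separated molecules.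

The climb is my opening question. One set of structures, the saddle point and the minima on both sides as optimised at B3LYP-D3(BJ)/def2-SVP, gives a barrier in electronic energy above the separated molecules in the gas phase of 5.0 kcal/mol at B3LYP-D3(BJ)/def2-SVP, 10.9 kcal/mol at B3LYP/6-31G(d), 3.7 kcal/mol at B3LYP-D3(BJ)/6-31G(d), 6.1 kcal/mol at M06-2X/6-311+G(d,p) and 7.8 kcal/mol at ωB97M-V/def2-TZVP. The blind forecast of 12.0 kcal/mol for the barrier in electronic energy above the separated molecules at ωB97M-V/def2-TZVP//B3LYP-D3(BJ)/def2-SVP in the gas phase turned out 4.2 kcal/mol too high.

My next question is how that climb divides between the partners. The 11.1 kcal/mol of electronic energy to distort partner A, the 6.6 kcal/mol of electronic energy to distort partner B and the electronic interaction energy of -12.7 kcal/mol between them add up to the barrier of 5.0 kcal/mol in electronic energy above the separated molecules at B3LYP-D3(BJ)/def2-SVP in the gas phase.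

Then I look across the whole step. It comes with a reaction energy of -77.7 kcal/mol in electronic energy between the separate, relaxed molecules of the two sides at ωB97M-V/def2-TZVP//B3LYP-D3(BJ)/def2-SVP in the gas phase.

The surrounding medium is my next check. The barrier, counted from the separated molecules, rises by 1.7 kcal/mol on the way from the gas phase into the SMD (solvation model based on density) continuum model of acetonitrile, at B3LYP-D3(BJ)/def2-SVP, in electronic energy. The barrier, counted from the separated molecules, rises by 1.1 kcal/mol on the way from the gas phase into the SMD (solvation model based on density) continuum model of toluene, at B3LYP-D3(BJ)/def2-SVP, in electronic energy.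

Now the orbitals. Partner A offers the HOMO of partner A at -5.3 eV at B3LYP-D3(BJ)/def2-SVP, and partner B offers the LUMO of partner B at 0.2 eV at B3LYP-D3(BJ)/def2-SVP. The gap from the HOMO of partner B to the LUMO of partner A at B3LYP-D3(BJ)/def2-SVP, 6.9 eV, is larger than the gap from the HOMO of partner A to the LUMO of partner B at B3LYP-D3(BJ)/def2-SVP, 5.5 eV.

I look at the saddle point itself, one forming bond at a time. The optimised structure has C7-C9 measuring 2.36 Å at the transition state. The forecast of 2.60 Å for C7-C9 turned out 0.24 Å too long.

I move on to C8-C6. The calculation shows C8-C6 measuring 2.55 Å. The forecast of 2.25 Å for C8-C6 turned out 0.30 Å too short. The guess that C8-C6 would be clearly the shorter forming bond did not hold: it is the longer one.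

For scale, I look at the finished ring. It has C7-C9 measuring 1.52 Å at the product end of the path and C8-C6 measuring 1.55 Å.

Last come the electrons. The charges are IAO charges and the bond orders are of Wiberg's kind, in the IAO basis, at B3LYP-D3(BJ)/def2-SVP. Partner A has given up 0.15 e of charge at the transition state, and partner B has taken up 0.15 e of charge at the transition state.

The forming bonds stand at a bond order of 0.23 for C7-C9 at the transition state and a bond order of 0.23 for C8-C6. Two other bonds show a bond order of 1.66 for C9-C6 and a bond order of 1.43 for C8-N5.

How far along is the step at that point? C7-C9 has covered 24% of the way to its product bond order, and C8-C6 has covered 23% of the way to its product bond order. The two forming bonds have made 24% of their change in bond order on average. The blind forecast that the transition state would be early holds: this is an early transition state.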